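The question: what barrier and what reaction energy does each level of theory give for this one saddle point, and how far does each barrier stand from that of the geometry's own level?

In `C[C:4](C)=[S+:1][O-:5].Brc1ccc([C:3]#[CH:7])cc1>>C[C:4]1(C)[S:1][O:5][C:3](c2ccc(Br)cc2)=[CH:7]1`, two methyl groups sit on C4, and C4 is joined by a double bond to S1, which carries O5. On the alkyne, C3 bears a bromine-substituted phenyl ring and C7 bears hydrogen. C4-C7 and O5-C3 form, so C4, S1, O5, C3 and C7 end up in one ring. C4-S1 drops to a single bond, and C3-C7 drops from a triple to a double bond. The step drawn here, read from left to right, is a 1,3-dipolar cycloaddition of a sulfine (a thiocarbonyl oxide) to an alkyne. At the saddle point the reacting atoms form a ring of five atoms.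

The saddle point and the minima on both sides were optimised at B3LYP-D3(BJ)/def2-SVP, and every other level here is a single point on those geometries. What does each level give, and how large is each shift? The level is B3LYP-D3(BJ)/def2-SVP in the gas phase and the energies are given in electronic energy, unless something else is named; a barrier is counted from the separated molecules.

The starting point is a barrier of 13.1 kcal/mol in electronic energy above the separated molecules at B3LYP-D3(BJ)/def2-SVP in the gas phase. Beside it stands a reaction energy in electronic energy between the separate, relaxed molecules of the two sides at B3LYP-D3(BJ)/def2-SVP in the gas phase that comes to -59.9 kcal/mol.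

The first single point has the same basis set, and it comes with a barrier of 21.0 kcal/mol in electronic energy above the separated molecules at B3LYP/def2-SVP//B3LYP-D3(BJ)/def2-SVP in the gas phase. For the whole step it has a reaction energy in electronic energy between the separate, relaxed molecules of the two sides at B3LYP/def2-SVP//B3LYP-D3(BJ)/def2-SVP in the gas phase that comes to -52.7 kcal/mol. What does the dispersion term do? At B3LYP-D3(BJ)/def2-SVP, in electronic energy, the D3(BJ) dispersion term lowers the barrier, counted from the separated molecules, by 8.0 kcal/mol.

A change of basis set brings a barrier of 20.2 kcal/mol in electronic energy above the separated molecules at B3LYP/6-31G(d)//B3LYP-D3(BJ)/def2-SVP in the gas phase. The step as a whole then shows a reaction energy in electronic energy between the separate, relaxed molecules of the two sides at B3LYP/6-31G(d)//B3LYP-D3(BJ)/def2-SVP in the gas phase that comes to -51.5 kcal/mol. In electronic energy in the gas phase, the change from B3LYP-D3(BJ)/def2-SVP to B3LYP/6-31G(d)//B3LYP-D3(BJ)/def2-SVP raises the barrier, counted from the separated molecules, by 7.2 kcal/mol.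

A second functional enters with a barrier of 18.8 kcal/mol in electronic energy above the separated molecules at ωB97X-D/def2-SVP//B3LYP-D3(BJ)/def2-SVP in the gas phase. Its counterpart for the whole step is a reaction energy in electronic energy between the separate, relaxed molecules of the two sides at ωB97X-D/def2-SVP//B3LYP-D3(BJ)/def2-SVP in the gas phase that comes to -64.3 kcal/mol. In electronic energy in the gas phase, the change from B3LYP-D3(BJ)/def2-SVP to ωB97X-D/def2-SVP//B3LYP-D3(BJ)/def2-SVP raises the barrier, counted from the separated molecules, by 5.8 kcal/mol.

That functional, on the other basis set, gives a barrier of 25.4 kcal/mol in electronic energy above the separated molecules at ωB97X-D/def2-TZVP//B3LYP-D3(BJ)/def2-SVP in the gas phase. Its counterpart here is a reaction energy in electronic energy between the separate, relaxed molecules of the two sides at ωB97X-D/def2-TZVP//B3LYP-D3(BJ)/def2-SVP in the gas phase that comes to -46.2 kcal/mol. In electronic energy in the gas phase, the change from B3LYP-D3(BJ)/def2-SVP to ωB97X-D/def2-TZVP//B3LYP-D3(BJ)/def2-SVP raises the barrier, counted from the separated molecules, by 12.3 kcal/mol.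

What remains is a third functional on that same basis set, with a barrier of 23.8 kcal/mol in electronic energy above the separated molecules at ωB97M-V/def2-TZVP//B3LYP-D3(BJ)/def2-SVP in the gas phase. For the whole step it has a reaction energy in electronic energy between the separate, relaxed molecules of the two sides at ωB97M-V/def2-TZVP//B3LYP-D3(BJ)/def2-SVP in the gas phase that comes to -48.7 kcal/mol. In electronic energy in the gas phase, the change from B3LYP-D3(BJ)/def2-SVP to ωB97M-V/def2-TZVP//B3LYP-D3(BJ)/def2-SVP raises the barrier, counted from the separated molecules, by 10.8 kcal/mol.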